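The reaction as drawn is `C(c1c[c:6]c(OC[CH:2]=[CH2:3])c(c1O)O)(=O)O[C@@H]1COc2ccccc2C1>>c1ccc2c(C[C@@H](CO2)OC(=O)c2c[c:6]3c(c(O)c2O)OC[C@@H:2]3[CH2:3])c1`. C6 is the ring carbon that carries the radical, and it bears neither a hydrogen nor a substituent. One of its ring neighbours bears a hydrogen, and the ring carbon beyond that one carries the ester group. Its other ring neighbour carries the ether oxygen, which is joined to a methylene group, and that methylene group is joined to C2. Two hydroxy groups stand on the remaining carbons of the same ring. C2 bears one hydrogen and is double-bonded to C3, a terminal methylene group.

As drawn, the step is an attack of an aryl radical on an allyl group that closes a five-membered ring.

One new bond forms, C2-C6, and C3-C2 becomes a single bond. No bond is drawn as breaking. In the product as drawn, C6 is bonded to C2, and C3 is a methylene group that carries the radical.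

What, then, does the transition state look like? How far apart do C2 and C6 stand there, and how much has C3-C2 stretched? The drawn double bond appears in the calculation as a C3-C2 distance of 1.32 Å in the path's first minimum. The forming bond stands at a C2-C6 distance of 2.35 Å at the transition state, with a C3-C2 separation of 1.34 Å in the transition state beside it. For comparison, the optimised structures give a C2-C6 length of 1.52 Å at the product end of the path, alongside a C3-C2 distance of 1.48 Å at the path's product end.

What is the barrier, and where does the step finish? A neural network potential named OrbMol v2 supplied both geometries and energies. For the energies, numbers mean gas-phase electronic energy, counted from the path's first minimum. The computation gives a barrier that comes to 2.2 kcal/mol. For the step as a whole, the computed figure is a -35.1 kcal/mol reaction energy between the minima at either end. A single starting conformer underlies the barrier. The potential was trained to match ωB97M-V/def2-TZVPD.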